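`C[Si](C)(C)C[C:4]1=[CH:9][C:2](=O)[C@@H:6]1C`

A: When people quote "the barrier" of a step like this one, which number do they mean, and how many numbers are there to choose from?

B: Let us begin with the molecule and leave the energies aside for a moment. The reactant is a ring of four carbon atoms. C2 carries the carbonyl oxygen. One of its ring neighbours is C6, which bears a methyl group and a hydrogen, and the other is C9, which bears a hydrogen. C4 carries the trimethylsilylmethyl group, with silicon one carbon away from the ring, and C4 is joined to C9 by the ring's double bond. Here is the reaction as drawn, with those labels on the atoms:

`C[Si](C)(C)C[C:4]1=[CH:9][C:2](=O)[C@@H:6]1C>>C[Si](C)(C)C/[C:4](=[CH:6]/C)[CH:9]=[C:2]=O`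

Compare the two sides atom by atom. C2-C6 breaks, and the ring is gone. C2-C9 rises to a double bond, C9-C4 drops to a single bond, and C4-C6 rises to a double bond. On the right, C2 carries its oxygen in a chain.

The step drawn here, read from left to right, is an electrocyclic ring opening of a cyclobutenone to a vinylketene.

Two questions are open now. How high is the barrier of this step, and how far does that number move when we change what we count and where we start counting?

We need a convention before any energy. What follows is electronic energy at ωB97M-V/def2-TZVP on geometries from B3LYP-D3(BJ)/def2-SVP in the gas phase wherever nothing else is named, with each barrier counted from the reactant at its lowest located minimum. On that convention, the step has a barrier above the reactant at its lowest located minimum, in electronic energy at ωB97M-V/def2-TZVP//B3LYP-D3(BJ)/def2-SVP in the gas phase that comes to 31.9 kcal/mol.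

Now go through the kinds of energy in turn. Once vibrations enter, the step has a barrier above the reactant at its lowest located minimum, in electronic energy with zero-point energy at ωB97M-V/def2-TZVP//B3LYP-D3(BJ)/def2-SVP in the gas phase that comes to 30.3 kcal/mol. The next kind brings us to a barrier above the reactant at its lowest located minimum, in enthalpy at ωB97M-V/def2-TZVP//B3LYP-D3(BJ)/def2-SVP in the gas phase that comes to 30.2 kcal/mol.

The free energy of activation is the free-energy difference between the transition state and the reactant, the quantity that enters the rate constant of a step.

For this step, the calculation places a barrier above the reactant at its lowest located minimum, in free energy (harmonic, 1 atm) at ωB97M-V/def2-TZVP//B3LYP-D3(BJ)/def2-SVP in the gas phase that comes to 30.5 kcal/mol. The treatment of the low modes comes next, and there we meet a barrier above the reactant at its lowest located minimum, in free energy (low modes after Grimme, 1 atm) at ωB97M-V/def2-TZVP//B3LYP-D3(BJ)/def2-SVP in the gas phase that comes to 30.5 kcal/mol. The standard state is the last item, and with it the step has a barrier above the reactant at its lowest located minimum, in free energy (harmonic, 1 M) at ωB97M-V/def2-TZVP//B3LYP-D3(BJ)/def2-SVP in the gas phase that comes to 30.5 kcal/mol. Beside it stands a barrier above the reactant at its lowest located minimum, in free energy (low modes after Grimme, 1 M) at ωB97M-V/def2-TZVP//B3LYP-D3(BJ)/def2-SVP in the gas phase that comes to 30.5 kcal/mol.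

That leaves the starting point of the count. Only one molecule takes part here, so there are no two partners to separate. The path itself, though, begins at a minimum at its reactant end, and that minimum is a starting point of its own. Counted from there, the step has a barrier above the minimum at the reactant end of the path, in electronic energy at ωB97M-V/def2-TZVP//B3LYP-D3(BJ)/def2-SVP in the gas phase that comes to 31.8 kcal/mol.

Where does the step lead? The step has a 3.6 kcal/mol reaction energy between the minima at the two ends of the path, in electronic energy at ωB97M-V/def2-TZVP//B3LYP-D3(BJ)/def2-SVP in the gas phase. The calculation shows a 1.4 kcal/mol reaction energy between the minima at the two ends of the path, in electronic energy at B3LYP-D3(BJ)/def2-SVP in the gas phase.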